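The bonds to be made and broken are read off `C[CH2:1][C@@H:4](N)[CH:9]=O>>C/[CH:1]=[CH:4]\N.O=[CH2:9]`: C9-H1 forms, C1-H1 and C4-C9 break. The class of this step gathers steps that start from one molecule, drawn from two public data sets and recomputed at one level, in each of which, as here, a carbon-hydrogen bond forms, a carbon-carbon bond breaks, a carbon-hydrogen bond breaks and a carbon-carbon single bond becomes a double bond. In the steps of one class the same bonds change and the same ones share an atom; the members have at most 10 non-hydrogen atoms.

What is the starting molecule? It is an amino aldehyde, `C[CH2:1][C@@H:4](N)[CH:9]=O`, a chain of four carbons. C4 is a stereocentre and bears the amino group, one hydrogen, the aldehyde carbon C9 and the methylene carbon C1. C1 bears the terminal methyl group and two hydrogens, of which H1 is one. C9 bears the doubly bonded oxygen and the aldehyde hydrogen.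

Where does H1 end up? It is bound to C1 in the reactant and to C9 in the product, and these two carbons are linked through C4. At the saddle point H1, C1, C4 and C9 form a ring of four atoms.

What comes out? Two molecules. C4-C1 rises to a double bond in the enamine `C/[CH:1]=[CH:4]\N`, where C4 bears the amino group and one hydrogen, C1 the methyl group and one hydrogen, with methyl and amino cis across the new double bond. C9 ends up in formaldehyde, `C=O`, with the former H1 as its second hydrogen.

The two barriers told here count from the minimum at the reactant end of the path; in this class one molecule passes through the saddle point; all at B3LYP-D3(BJ)/def2-SVP in the gas phase, the geometries and harmonic frequencies too. To the electronic barrier is added the change in zero-point energy, the energy that a molecule's vibrations keep even at absolute zero. The electronic barrier of this step, 74.1 kcal/mol, becomes 70.5 kcal/mol with zero-point energy: the correction amounts to -3.6 kcal/mol. The class is counted over 270 steps: their median correction is -3.7 kcal/mol, and four in five of them fall between -5.7 kcal/mol and -2.9 kcal/mol; the step told here lies inside that range. An estimate for a further step of the class: its electronic barrier with 3.7 kcal/mol taken off, give or take 2.0 kcal/mol; at least four counted steps in five bear that out. Here: 70.4 kcal/mol with the median correction, 70.5 kcal/mol by the calculation: 0.1 kcal/mol apart, inside the margin.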